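`COC(=O)C[C@:4]1(C)[CH2:3][N:2](C)[C:6]1=O`

Name the bonds that have to break, C4-C6 and C3-N2, in this step: `COC(=O)C[C@:4]1(C)[CH2:3][N:2](C)[C:6]1=O>>COC(=O)C[C:4](C)=[CH2:3].C[N:2]=[C:6]=O`. As drawn, from left to right, this step is a [2+2] cycloreversion of a beta-lactam to an alkene and an isocyanate. Now read the drawing. The ring has four atoms. C4 and C3 end up joined in the alkene, where C4-C3 rises to a double bond. N2 and C6 end up joined in the isocyanate, where N2-C6 rises to a double bond.

What sits on the reacting atoms? C4 carries a methyl group and a methylene that leads on to the methyl ester. C3 is a bare methylene, N2 carries a methyl group, and C6 is the carbonyl carbon.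

So what do you need to ask? Do the two bonds go in one event, or is there a stop on the way? Which of them has gone further at the saddle point? How high is the climb, and where does the step end?

Take the path. The calculation locates a saddle point with a single imaginary frequency of 419i cm-1, and the path has a single stage. What do the ring bonds look like? In the reactant you find a C4-C6 distance of 1.55 Å at the reactant end of the path and a C3-N2 distance of 1.46 Å. The saddle point shows 1.78 Å for C4-C6 and 2.33 Å for C3-N2 at the transition state.

Charges are IAO charges and bond orders are Wiberg bond orders in the IAO basis, at B3LYP-D3(BJ)/def2-SVP. How far has each bond come in those terms? C4-C6 stands at 39% of its change in bond order at the transition state, and C3-N2 stands at 76% of its change in bond order. As for the sequence, along the path C4-C6 lags behind C3-N2. Where does the saddle point lie between the two ends? The transition state is central. And what happens to the charge on the nitrogen? The calculation has N2 with a charge of -0.19 e at the reactant end of the path and N2 with a charge of -0.41 e at the transition state.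

Now the energies. The level is PBE0-D3(BJ)/def2-SVP//B3LYP-D3(BJ)/def2-SVP in the gas phase, the energies are given in free energy (low modes after Grimme, 1 M) and a barrier is counted from the reactant at its lowest located minimum, unless something else is named. For the climb, the calculation gives a barrier of 60.1 kcal/mol in free energy (low modes after Grimme, 1 M) above the reactant at its lowest located minimum at PBE0-D3(BJ)/def2-SVP//B3LYP-D3(BJ)/def2-SVP in the gas phase. And where does the step end? It ends, in the calculation, with a reaction energy of 12.4 kcal/mol in free energy (low modes after Grimme, 1 M) between the separate, relaxed molecules of the two sides at PBE0-D3(BJ)/def2-SVP//B3LYP-D3(BJ)/def2-SVP in the gas phase. For steps of this kind the more reliable ωB97M-V/def2-TZVP puts the reaction energy about 8 kcal/mol lower than PBE0-D3(BJ)/def2-SVP does, which would make it about +4 kcal/mol in free energy for this step. On the same geometries ωB97M-V/def2-TZVP puts this step's barrier 4.3 kcal/mol lower than PBE0-D3(BJ)/def2-SVP does.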